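`CC(C)[C:3]1=[CH:1][CH2:8][C:9](=O)[O:4][C@H:7]1C>>CC(C)/[C:3]([CH:1]=[CH2:8])=[CH:7]\C.O=[C:9]=[O:4]`

`C[C@H:7]1[O:4][C:9](=O)[CH2:8][CH:1]=[C:3]1C1CC1>>C/[CH:7]=[C:3](\C1CC1)[CH:1]=[CH2:8].O=[C:9]=[O:4]`

The pair shown is made of two reactions of a single class: from left to right as drawn, a retro-hetero-Diels-Alder loss of carbon dioxide from a 3,6-dihydro-2-pyranone to a diene each time.

The single change between the two structures is the group on C3: isopropyl in the isopropyl member, cyclopropyl in the cyclopropyl member. On the left-hand side of each reaction stands one molecule, a six-membered ring of C3, C1, C8, C9, O4 and C7. C3 and C1 are joined by a double bond, C9 carries a carbonyl oxygen besides O4, and C7 carries a methyl group. On the right-hand side stand two molecules: an open-chain diene with the carbon sequence C8, C1, C3, C7, and carbon dioxide, made up of C9, O4 and the carbonyl oxygen. The ring is gone. C8-C9 breaks and C7-O4 breaks. C8-C1 rises to a double bond, C3-C7 rises to a double bond, and O4-C9 rises to a double bond. C1-C3 drops to a single bond. On both sides the changed group sits on an atom whose bonds change. On the left-hand side, C3 is a ring carbon next to C7, the carbon bonded to O4. On the right-hand side, C3 is an inner carbon of the diene, bonded to C1 and C7.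

One definition serves both members: right-hand side less left-hand side, taken between the separate, relaxed molecules of the two sides; the four reaction energies are computed at B3LYP-D3(BJ)/def2-SVP for the gas phase; a difference of 1.0 kcal/mol or less is too close to call; above that, the lower reaction energy is the more negative or less positive one; reactants and products keep the structures optimised at B3LYP-D3(BJ)/def2-SVP, where their harmonic frequencies are computed as well; zero-point correction means adding, for each molecule, the energy that its harmonic vibrations keep at absolute zero.

The isopropyl member has a reaction energy of 7.3 kcal/mol in electronic energy, the cyclopropyl member one of 5.5 kcal/mol: the cyclopropyl member is lower in reaction energy by 1.8 kcal/mol.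

Taken in the zero-point-corrected energy, the reaction energy is 3.5 kcal/mol in the isopropyl member's case and 1.8 kcal/mol in the cyclopropyl member's: a difference of 1.7 kcal/mol, and the cyclopropyl member lies lower.

Subtracting the isopropyl member's reaction energy from the cyclopropyl member's gives the energy of a formal exchange: the cyclopropyl member's reaction forwards, the isopropyl member's backwards.

Between electronic energy and the zero-point-corrected energy the shifts in reaction energy are -3.8 kcal/mol for the isopropyl member, -3.7 kcal/mol for the cyclopropyl member; the difference reads -1.8 kcal/mol in electronic energy and -1.7 kcal/mol in the zero-point-corrected energy and so changes by 0.1 kcal/mol.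

For 300 pairs from 247 reactions of the class, one reaction energy shifts by 3.7 kcal/mol and a pair's difference by 0.1 kcal/mol (median sizes); in eight pairs out of ten the difference changes by 0.3 kcal/mol at most; for the 215 pairs that can be ranked in electronic energy, the ranking in the zero-point-corrected energy is the same in 206, reversed in none and too close to call in 9; this pair is part of that count.

If a further pair from the class is to be judged, estimate the difference in the zero-point-corrected energy by the one in electronic energy; eight times out of ten the two lie within 0.3 kcal/mol; the lower member stays the lower in 206 of 215 pairs that can be ranked; single reaction energies are shifted at least twice as much, 3.7 kcal/mol against 0.1 kcal/mol in the median; the 0.3 kcal/mol reflects how the differences scatter, not how accurate the harmonic treatment is.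

For this pair the rule is off by 0.1 kcal/mol, a miss within the 0.3 kcal/mol that covers eight pairs in ten; in electronic energy as in the zero-point-corrected energy, the lower reaction energy belongs to the cyclopropyl member.

How often such an estimate holds was counted on some computed cases of the class; for further cases it may hold less often.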